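At the reactant end of the path the molecule is an open chain, and the reaction drawn for it is `FC(F)[C:4]#[N+:6][N-:1][CH:7]=[CH2:5]>>FC(F)[C:4]1=[N:6][N:1]=[CH:7][CH2:5]1`. In the reactant, C4 carries the difluoromethyl group and is joined by a triple bond to N6, which bears the formal positive charge. N6 is joined to N1, which bears the formal negative charge. N1 is joined to C7, the inner carbon of a vinyl group whose outer carbon is the methylene end C5. The step drawn here, read from left to right, is a 1,5-electrocyclisation of an N-vinyl nitrile imine.

C4 and C5 stand at the two ends of the chain of atoms C4, N6, N1, C7 and C5, and in the reactant they are not bonded to each other. The one bond that the drawing adds is C4-C5. The product is a five-membered ring. Read around it, the ring runs C4, N6, N1, C7, C5 and back to C4. In the drawing, C4-N6 is triple on the left and double on the right, N1-C7 rises to a double bond, and C7-C5 drops to a single bond. C5 keeps both its hydrogens and C7 keeps its one, so no hydrogen moves. Both formal charges are gone in the product, and the difluoromethyl group stays on C4 as a substituent of the ring.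

For the energies along the path, barriers are counted from the minimum at the reactant end of the path; unless something else is named they are given in electronic energy, in the gas phase, at B3LYP-D3(BJ)/def2-SVP. For the bonds, bond orders are Wiberg bond orders in the IAO basis.

The atoms to watch are C4 and C5, the two ends of the chain that meet in the ring. In the calculation, at 3% of the stretch of the path in which the bonds change the electronic energy at B3LYP-D3(BJ)/def2-SVP in the gas phase is 12.7 kcal/mol above the minimum at the reactant end of the path, with C4-C5 at 2.67 Å (bond order 0.15).

Where does the transition state lie? The transition state lies at 29% of the stretch of the path in which the bonds change. How high is the barrier? The calculation gives a 16.6 kcal/mol barrier in electronic energy above the minimum at the reactant end of the path at B3LYP-D3(BJ)/def2-SVP in the gas phase. Beside it stands a 13.1 kcal/mol barrier in electronic energy above the minimum at the reactant end of the path at ωB97M-V/def2-TZVP//B3LYP-D3(BJ)/def2-SVP in the gas phase. Is this transition state early or late? Judged by how far the bond change has come at the transition state, 25% (under 40% early, over 60% late), the transition state is early; the per cent of the stretch says where it lies on the way, which is another measure. At which point of the stretch does the ring bond reach the middle of its change? C4-C5 reaches half of its change at 48% of the stretch of the path in which the bonds change. The path runs in one stage.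

Back at C4-C5, the ring bond, at 96% of the stretch of the path in which the bonds change the electronic energy at B3LYP-D3(BJ)/def2-SVP in the gas phase is 25.9 kcal/mol below the minimum at the reactant end of the path, with C4-C5 at 1.67 Å (bond order 0.95). In the calculation, the point at 96% of that stretch is not the path's end: its energy stands 15.9 kcal/mol above the minimum at the product end of the path. The step has a reaction energy of -41.8 kcal/mol in electronic energy between the minima at the two ends of the path at B3LYP-D3(BJ)/def2-SVP in the gas phase. B3LYP-D3(BJ)/def2-SVP puts this step's reaction energy too high: on the same geometries ωB97M-V/def2-TZVP gives -53.9 kcal/mol.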